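Start with the drawing and trust nothing else yet: `[CH:6]#[N+:9][NH-:5].N#CC[C:2]1=[CH:4]CCCC1>>N#CC[C@@:2]12CCCC[C@@H:4]1[NH:5][N:9]=[CH:6]2`. What sits on the reacting atoms? C6 carries one hydrogen and is joined to N9, which bears the positive formal charge. N5 carries one hydrogen and the negative formal charge. On the other partner, C2 is a ring carbon with no hydrogen, and a methylene links it to the cyano group. C4, the other end of the ring double bond, carries one hydrogen.

Which bonds have to change? C6-C2 forms and N5-C4 forms. C2-C4 drops to a single bond, and C6-N9 drops from a triple to a double bond. The new ring is five-membered, built from C2, C4, N5, N9 and C6, and it shares C2 and C4 with the six-membered ring.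

As drawn, from left to right, this step is a 1,3-dipolar cycloaddition of a nitrile imine to an alkene.

How high is the barrier, then? A sceptic asks first what that word refers to. Is it one number, and if several, what separates them? What has to be known is the kind of energy and the point it is counted from.

The setting, unless another is named: electronic energy, ωB97M-V/def2-TZVP//B3LYP-D3(BJ)/def2-SVP, the gas phase, with a barrier measured from the separated molecules.

The calculation finds a 9.9 kcal/mol barrier above the separated molecules, in electronic energy at ωB97M-V/def2-TZVP//B3LYP-D3(BJ)/def2-SVP in the gas phase.

What happens once the vibrations enter? With zero-point energy counted, the step carries an 11.4 kcal/mol barrier above the separated molecules, in electronic energy with zero-point energy at ωB97M-V/def2-TZVP//B3LYP-D3(BJ)/def2-SVP in the gas phase.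

And with thermal terms? The enthalpy picture has a 10.6 kcal/mol barrier above the separated molecules, in enthalpy at ωB97M-V/def2-TZVP//B3LYP-D3(BJ)/def2-SVP in the gas phase. As a shift, at B3LYP-D3(BJ)/def2-SVP in the gas phase, enthalpy in place of electronic energy moves the barrier, counted from the separated molecules, by 0.7 kcal/mol: the two values count as about the same.

Now the free energy, the kind of number a chemist often quotes without naming it. Here the step carries a 23.7 kcal/mol barrier above the separated molecules, in free energy (harmonic, 1 atm) at ωB97M-V/def2-TZVP//B3LYP-D3(BJ)/def2-SVP in the gas phase. As a shift, at B3LYP-D3(BJ)/def2-SVP in the gas phase, free energy (harmonic, 1 atm) in place of electronic energy raises the barrier, counted from the separated molecules, by 13.8 kcal/mol.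

Does that figure depend on how the soft vibrations are handled? The treatment of low modes after Grimme places the entropy of each vibration between that of a harmonic oscillator and that of a free rotor, nearer the rotor the softer the vibration, and it leaves zero-point energy and enthalpy harmonic. So treated, the step carries a 23.8 kcal/mol barrier above the separated molecules, in free energy (low modes after Grimme, 1 atm) at ωB97M-V/def2-TZVP//B3LYP-D3(BJ)/def2-SVP in the gas phase.

One question remains: what does the standard state do? On the molar standard state, the harmonic treatment yields a 21.8 kcal/mol barrier above the separated molecules, in free energy (harmonic, 1 M) at ωB97M-V/def2-TZVP//B3LYP-D3(BJ)/def2-SVP in the gas phase. The Grimme treatment on that same state yields a 21.9 kcal/mol barrier above the separated molecules, in free energy (low modes after Grimme, 1 M) at ωB97M-V/def2-TZVP//B3LYP-D3(BJ)/def2-SVP in the gas phase.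

Where does the step lead? The path ends with a reaction energy of -54.4 kcal/mol between the minima at the two ends of the path, in electronic energy at ωB97M-V/def2-TZVP//B3LYP-D3(BJ)/def2-SVP in the gas phase. The geometry's own functional yields a reaction energy of -47.3 kcal/mol between the minima at the two ends of the path, in electronic energy at B3LYP-D3(BJ)/def2-SVP in the gas phase.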